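`C[Si](C)(C)[CH:4]=[N+:5]=[N-:9].C/[CH:7]=[CH:8]/C=O`

Two bonds have to be made: C4-C8 forms between the silyl-bearing carbon of `C[Si](C)(C)[CH:4]=[N+:5]=[N-:9]` and the alkene carbon of `C/[CH:7]=[CH:8]/C=O` that carries the aldehyde group, and N9-C7 forms between the terminal nitrogen and the alkene carbon that carries the methyl group. As drawn, C4-N5 drops to a single bond and C8-C7 drops to a single bond, while no bond is broken outright. The product `C[Si](C)(C)[C@@H:4]1[N:5]=[N:9][C@@H:7](C)[C@@H:8]1C=O` is a ring of five members, made of two nitrogen atoms and three carbon atoms, with the trimethylsilyl, aldehyde and methyl groups on its three carbon atoms. The whole change is written `C[Si](C)(C)[CH:4]=[N+:5]=[N-:9].C/[CH:7]=[CH:8]/C=O>>C[Si](C)(C)[C@@H:4]1[N:5]=[N:9][C@@H:7](C)[C@@H:8]1C=O`.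

At the saddle point the reacting atoms C4, N5, N9, C7 and C8 form a ring of five atoms, and the aldehyde's carbonyl group is s-trans to the reacting double bond beside it. The saddle point and the minima on both sides were optimised at B3LYP-D3(BJ)/def2-SVP in the gas phase; every other level enters as a single point on those structures.

How high is the barrier at the level of the geometries? What do the other four levels give for the same saddle point? By how much does each of them differ from the geometry's own level?

An energy needs a convention: what follows is electronic energy at B3LYP-D3(BJ)/def2-SVP in the gas phase wherever nothing else is named, with each barrier counted from the separated molecules. For the approach of the two molecules the calculation finds a barrier in electronic energy above the separated molecules at B3LYP-D3(BJ)/def2-SVP in the gas phase that comes to 11.3 kcal/mol. With the triple-zeta basis set and the same functional, the result is a barrier in electronic energy above the separated molecules at B3LYP-D3(BJ)/def2-TZVP//B3LYP-D3(BJ)/def2-SVP in the gas phase that comes to 15.4 kcal/mol. The next level yields a barrier in electronic energy above the separated molecules at M06-2X/def2-TZVP//B3LYP-D3(BJ)/def2-SVP in the gas phase that comes to 18.1 kcal/mol. Then comes a barrier in electronic energy above the separated molecules at ωB97M-V/def2-TZVP//B3LYP-D3(BJ)/def2-SVP in the gas phase that comes to 16.5 kcal/mol. The remaining level has a barrier in electronic energy above the separated molecules at ωB97X-D/def2-TZVP//B3LYP-D3(BJ)/def2-SVP in the gas phase that comes to 18.9 kcal/mol.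

The reaction energies are taken in the same order of levels. The geometry's own level has a -24.2 kcal/mol reaction energy in electronic energy between the separate, relaxed molecules of the two sides at B3LYP-D3(BJ)/def2-SVP in the gas phase. Its triple-zeta counterpart has a -17.7 kcal/mol reaction energy in electronic energy between the separate, relaxed molecules of the two sides at B3LYP-D3(BJ)/def2-TZVP//B3LYP-D3(BJ)/def2-SVP in the gas phase. The third level assigns the ring closure a -24.1 kcal/mol reaction energy in electronic energy between the separate, relaxed molecules of the two sides at M06-2X/def2-TZVP//B3LYP-D3(BJ)/def2-SVP in the gas phase. The fourth level comes out with a -28.3 kcal/mol reaction energy in electronic energy between the separate, relaxed molecules of the two sides at ωB97M-V/def2-TZVP//B3LYP-D3(BJ)/def2-SVP in the gas phase, and the fifth with a -25.2 kcal/mol reaction energy in electronic energy between the separate, relaxed molecules of the two sides at ωB97X-D/def2-TZVP//B3LYP-D3(BJ)/def2-SVP in the gas phase.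

What remains is each shift of the barrier against the level of the geometries. Going from B3LYP-D3(BJ)/def2-SVP to B3LYP-D3(BJ)/def2-TZVP//B3LYP-D3(BJ)/def2-SVP, in electronic energy in the gas phase, raises the barrier, counted from the separated molecules, by 4.2 kcal/mol. Going from B3LYP-D3(BJ)/def2-SVP to M06-2X/def2-TZVP//B3LYP-D3(BJ)/def2-SVP, in electronic energy in the gas phase, raises the barrier, counted from the separated molecules, by 6.8 kcal/mol. Going from B3LYP-D3(BJ)/def2-SVP to ωB97M-V/def2-TZVP//B3LYP-D3(BJ)/def2-SVP, in electronic energy in the gas phase, raises the barrier, counted from the separated molecules, by 5.2 kcal/mol. Going from B3LYP-D3(BJ)/def2-SVP to ωB97X-D/def2-TZVP//B3LYP-D3(BJ)/def2-SVP, in electronic energy in the gas phase, raises the barrier, counted from the separated molecules, by 7.6 kcal/mol.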